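What sits on the atoms that react? The drawn reaction tells us: `CS/[CH:3]=[CH:4]/[CH:5]=[CH2:6].N#Cc1cccc([CH:9]=[O:7])c1>>CS[C@@H:3]1[CH:4]=[CH:5][CH2:6][O:7][C@@H:9]1c1cccc(C#N)c1`. On the diene, C3 carries the methylthio group, C4 and C5 carry hydrogen, and C6 is a methylene end. On the other partner, C9 is an aldehyde carbon, bonded to O7 and to a benzene ring that has a cyano group meta to it.

As drawn, from left to right, this step is a hetero-Diels-Alder reaction of a diene with a heterodienophile.

What has to change? C3-C9 forms and C6-O7 forms. C4-C5 rises to a double bond, and C3-C4, C5-C6 and C9-O7 each drop to a single bond.

A barrier always belongs to a level, so where were the structures found? The saddle point and the minima on both sides were optimised at B3LYP-D3(BJ)/def2-SVP. At the saddle point the reacting atoms form a ring of six atoms, and the shape is endo. Every other level in this account is a single point on those structures. Two questions stay open. What does each level give for the climb, and what does it give for the reaction energy?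

For the energies, unless something else is named, barriers are counted from the separated molecules and given in electronic energy, in the gas phase, at B3LYP-D3(BJ)/def2-SVP. The geometry's own level gives a barrier of 15.5 kcal/mol at B3LYP-D3(BJ)/def2-SVP in the gas phase, in electronic energy, above the separated molecules. The two sides of the step stand apart by a reaction energy of -23.5 kcal/mol at B3LYP-D3(BJ)/def2-SVP in the gas phase, in electronic energy, between the separate, relaxed molecules of the two sides.

What remains once the dispersion term is taken away and the basis set is kept? The calculation leaves a barrier of 29.7 kcal/mol at B3LYP/def2-SVP//B3LYP-D3(BJ)/def2-SVP in the gas phase, in electronic energy, above the separated molecules. For the whole step it leaves a reaction energy of -12.2 kcal/mol at B3LYP/def2-SVP//B3LYP-D3(BJ)/def2-SVP in the gas phase, in electronic energy, between the separate, relaxed molecules of the two sides. As for the term itself, at B3LYP-D3(BJ)/def2-SVP, in electronic energy, the D3(BJ) dispersion term lowers the barrier, counted from the separated molecules, by 14.2 kcal/mol.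

Now the dispersion term returns and the basis set changes. What is the barrier then? This single point yields a barrier of 20.1 kcal/mol at B3LYP-D3(BJ)/def2-TZVP//B3LYP-D3(BJ)/def2-SVP in the gas phase, in electronic energy, above the separated molecules. Across the whole step it yields a reaction energy of -15.7 kcal/mol at B3LYP-D3(BJ)/def2-TZVP//B3LYP-D3(BJ)/def2-SVP in the gas phase, in electronic energy, between the separate, relaxed molecules of the two sides. How large is the shift? With B3LYP-D3(BJ)/def2-SVP as the reference, B3LYP-D3(BJ)/def2-TZVP//B3LYP-D3(BJ)/def2-SVP gives a barrier, counted from the separated molecules, that is 4.6 kcal/mol higher, in electronic energy in the gas phase.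

A different functional comes next, with two basis sets in turn. The same questions apply, and the opening single point yields a barrier of 19.7 kcal/mol at M06-2X/6-311+G(d,p)//B3LYP-D3(BJ)/def2-SVP in the gas phase, in electronic energy, above the separated molecules. Its figure for the whole step is a reaction energy of -26.5 kcal/mol at M06-2X/6-311+G(d,p)//B3LYP-D3(BJ)/def2-SVP in the gas phase, in electronic energy, between the separate, relaxed molecules of the two sides. With B3LYP-D3(BJ)/def2-SVP as the reference, M06-2X/6-311+G(d,p)//B3LYP-D3(BJ)/def2-SVP gives a barrier, counted from the separated molecules, that is 4.2 kcal/mol higher, in electronic energy in the gas phase.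

The remaining level keeps that functional and changes the basis set. There the calculation arrives at a barrier of 21.6 kcal/mol at M06-2X/def2-TZVP//B3LYP-D3(BJ)/def2-SVP in the gas phase, in electronic energy, above the separated molecules. The whole step stands at a reaction energy of -24.1 kcal/mol at M06-2X/def2-TZVP//B3LYP-D3(BJ)/def2-SVP in the gas phase, in electronic energy, between the separate, relaxed molecules of the two sides. What is the final shift? With B3LYP-D3(BJ)/def2-SVP as the reference, M06-2X/def2-TZVP//B3LYP-D3(BJ)/def2-SVP gives a barrier, counted from the separated molecules, that is 6.1 kcal/mol higher, in electronic energy in the gas phase.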